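In `C[C:3](C)([NH:7][CH:4](N)[OH:5])[CH3:9]` the nitrogen N7 carries a hydrogen and links two saturated carbons. One of them, C3, bears three methyl groups, of which C9 is the one that reacts. The other, C4, bears a hydrogen, an amino group and the hydroxyl group made of O5 and H5. The products are the imine `C[C:3](C)=[NH:7]`, the amide `N[CH:4]=[O:5]` and methane, `[CH4:9]`. Reading from one side of the equation to the other, C3-C9 breaks, C4-N7 breaks and O5-H5 breaks, while C9-H5 forms. C3-N7 rises to a double bond and C4-O5 rises to a double bond. The reacting atoms C9, C3, N7, C4, O5 and H5 form a ring of six atoms at the transition state, so the hydroxyl hydrogen can pass directly to the departing methyl carbon.

From the structures alone the forecaster reasoned that the methyl carbon is a poor acceptor for the hydrogen, since it has nothing to steady the character that would build on it. It reasoned that the methyl group would have to leave its quaternary carbon almost completely before the hydrogen could attach. The hydroxyl bond was therefore expected to lengthen first, and the new bond from carbon to hydrogen was expected to close only afterwards. The forecaster thought that the cleavage between C4 and N7 would be finished beyond the top of the barrier, so that the path should run in two stages through a single transition state. Because the pairing of methyl and hydrogen should dominate the cost, the forecaster expected a very high barrier and a late transition state.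

Two conventions are needed to follow the path: barriers are counted from the minimum at the reactant end of the path; unless something else is named they are given in electronic energy, in the gas phase, at B3LYP-D3(BJ)/def2-SVP, and bond orders are Wiberg bond orders in the IAO basis. On the way up, the thing to look at is the methyl carbon, in its distance from C3 and from the hydrogen that still sits on oxygen: 24% into the stretch of the path in which the bonds change, the electronic energy at B3LYP-D3(BJ)/def2-SVP in the gas phase stands at 37.9 kcal/mol above the minimum at the reactant end of the path; C9-H5 is 1.73 Å long (bond order 0.08), O5-H5 is 0.97 Å long (0.76), C4-N7 is 1.50 Å long (0.93), C3-C9 is 2.08 Å long (0.73). The top of the path is a 56.8 kcal/mol barrier in electronic energy above the minimum at the reactant end of the path at B3LYP-D3(BJ)/def2-SVP in the gas phase. A single-point energy on the same geometries yields a 63.1 kcal/mol barrier in electronic energy above the minimum at the reactant end of the path at ωB97M-V/def2-TZVP//B3LYP-D3(BJ)/def2-SVP in the gas phase. On the height, the blind forecast of 76.0 kcal/mol for the barrier in electronic energy above the minimum at the reactant end of the path at B3LYP-D3(BJ)/def2-SVP in the gas phase lies 19.2 kcal/mol over the calculated value.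

Where on the path does this summit stand? In terms of the bond changes, the transition state comes at 46% of the stretch of the path in which the bonds change. The blind forecast that the transition state would be late does not hold: judged by how far the bond changes have come, the transition state is central. The hydrogen transfer can be located through its two bonds: O5-H5 is half changed at 46% of the stretch of the path in which the bonds change, and C9-H5 is half changed at 46% of that stretch. As to their sequence, the blind forecast that O5-H5 would change before C9-H5 along the path does not hold: along the path O5-H5 and C9-H5 change together.

Beyond the summit the methane is the settled part of the ring, and the link to inspect is the one between the amide carbon and the imine nitrogen: 74% into the stretch of the path in which the bonds change, the electronic energy at B3LYP-D3(BJ)/def2-SVP in the gas phase stands at 32.0 kcal/mol above the minimum at the reactant end of the path; C9-H5 is 1.09 Å long (bond order 0.88), O5-H5 is 1.73 Å long (0.07), C4-N7 is 1.87 Å long (0.37), C3-C9 is 2.67 Å long (0.02). For the course of the path as a whole, the blind forecast that the path would run in two stages does not hold: the path runs in one stage.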